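Start with the groups on the reacting atoms in this drawing: `O=[C:8]=[C:9](F)F.COC(=O)C[C:2]#[C:4]C>>COC(=O)C[C:2]1=[C:4](C)[C:9](F)(F)[C:8]1=O`. C9 carries two fluorines and is double-bonded to C8, and C8 is double-bonded to the oxygen. C2 and C4 are joined by a triple bond. C4 carries a methyl group. C2 carries a methylene group, and the ester group lies one carbon beyond it. The step drawn here, read from left to right, is a [2+2] cycloaddition of a ketene with an alkyne to a cyclobutenone. Partner A is `O=[C:8]=[C:9](F)F`, which bears C8 and C9, and partner B is `C[C:4]#[C:2]CC(=O)OC`, which bears C2 and C4.

Two bonds have to form, C9-C4 and C8-C2. As drawn, the ring carbonyl ends up next to the carbon with the ester arm, and the two fluorines end up next to the carbon with the methyl group. C9-C8 drops to a single bond, and C2-C4 drops to a double bond. The product ring has four carbons. Do the two new bonds grow in step, or does one get going first? Which partner gives up electrons to the other? What does it cost to bend each partner into shape, how high is the climb, and where does the step end?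

Before reading the saddle point, one word on terms: by bond order is meant the Wiberg bond order in the IAO basis, by charge the IAO charge, at B3LYP-D3(BJ)/def2-SVP. The optimised structure has C9-C4 at 2.81 Å and C8-C2 at 1.98 Å at the transition state. The two new bonds finish with C9-C4 measuring 1.52 Å at the product end of the path and C8-C2 measuring 1.49 Å. How far has each one come? C8-C2 has covered 31% of the way to its product bond order at the transition state, and C9-C4 has covered 6% of the way to its product bond order. Along the path C9-C4 lags behind C8-C2. The two bonds that were drawn as multiple bonds show a C9-C8 bond order of 1.52 at the transition state and a C2-C4 bond order of 2.42. This is an early transition state, and the two forming bonds have made 19% of their change in bond order on average at the transition state. The path runs in two stages through a single transition state, with no minimum between them.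

Now the electrons. Partner B has given up 0.26 e of charge at the transition state, and partner A has taken up 0.26 e of charge at the transition state. At the carbonyl carbon of partner A, the path starts with a charge of 0.33 e on C8 at the reactant end of the path and then has a charge of 0.26 e on C8 at the transition state. On the orbital side, the gap from the HOMO of partner A to the LUMO of partner B at B3LYP-D3(BJ)/def2-SVP, 6.8 eV, is larger than the gap from the HOMO of partner B to the LUMO of partner A at B3LYP-D3(BJ)/def2-SVP, 4.2 eV.

Now the energies: unless something else is named, barriers are counted from the separated molecules and given in free energy (harmonic, 1 M), in the gas phase, at ωB97M-V/def2-TZVP//B3LYP-D3(BJ)/def2-SVP. What does the bending cost each partner? The electronic distortion energy of partner A at B3LYP-D3(BJ)/def2-SVP in the gas phase, 13.8 kcal/mol, is larger than that of partner B, 3.4 kcal/mol. Set against that bending is an electronic interaction energy of -18.3 kcal/mol between the two distorted partners at the transition state at B3LYP-D3(BJ)/def2-SVP in the gas phase.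

How high is the climb? The calculation puts the step at a barrier of 14.3 kcal/mol above the separated molecules, in free energy (harmonic, 1 M) at ωB97M-V/def2-TZVP//B3LYP-D3(BJ)/def2-SVP in the gas phase. And where does the step end? The four-membered ring comes out with a reaction energy that comes to -60.9 kcal/mol between the separate, relaxed molecules of the two sides, in free energy (harmonic, 1 M) at ωB97M-V/def2-TZVP//B3LYP-D3(BJ)/def2-SVP in the gas phase.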